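`CS[CH:1]=[C:5]=O.CC(C)[CH:9]=[O:6]>>CS[C@H:1]1[C:5](=O)[O:6][C@H:9]1C(C)C`

`O=[C:5]=[CH:1]F.CC(C)[CH:9]=[O:6]>>CC(C)[C@H:9]1[C@@H:1](F)[C:5](=O)[O:6]1`

The pair shown is made of two reactions of a single class: from left to right as drawn, a [2+2] cycloaddition of a ketene with a carbonyl compound to a beta-lactone each time.

Both reactions use the same aldehyde, whose carbon C9 carries an isopropyl group and is double-bonded to O6. In both, the other molecule on the left-hand side is a ketene, with C1 double-bonded to C5 and C5 double-bonded to its own oxygen. The methylthio member starts from the methylthio ketene, the fluoro member from the fluoro ketene. The right-hand side of each reaction holds a single molecule with a ring of four atoms, three of them carbon and one oxygen. That ring runs through C1, C5, O6 and C9. Two bonds are new on the right-hand side: C1-C9 forms between the terminal ketene carbon and the aldehyde carbon, and C5-O6 forms between the central ketene carbon and the aldehyde oxygen. C1-C5 drops to a single bond, and C9-O6 drops to a single bond. The one group that differs stands on C1: a methylthio group, joined through sulfur, in the methylthio member, and a fluorine atom in the fluoro member. On both sides of each reaction, that group sits directly on C1, an atom whose bonds change. On the right-hand side, C1 is a ring atom bonded to C5 and C9.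

Reactants and products keep the structures optimised at B3LYP-D3(BJ)/def2-SVP, where their harmonic frequencies are computed as well; two reaction energies within 1.0 kcal/mol of each other are too close to call; otherwise the more negative one is named as the lower; what is compared throughout is the reaction energy at B3LYP-D3(BJ)/def2-SVP in the gas phase; for both members the reaction energy is taken between the separate, relaxed molecules of the two sides, right-hand side less left-hand side; a molecule's zero-point-corrected energy takes in, beside the electronic energy, the energy that its harmonic vibrations keep at absolute zero. In electronic energy the methylthio member shows a reaction energy of -31.5 kcal/mol, the fluoro member one of -45.3 kcal/mol; the two differ by 13.8 kcal/mol, with the fluoro member the lower. The methylthio member has a reaction energy of -26.7 kcal/mol in the zero-point-corrected energy, the fluoro member one of -40.2 kcal/mol, so that the fluoro member lies 13.5 kcal/mol lower. On paper, the fluoro member's reaction forwards and the methylthio member's backwards add up to an exchange, whose energy is the fluoro member's reaction energy less the methylthio member's. As the kind of energy changes, the methylthio member's reaction energy shifts by +4.8 kcal/mol, the fluoro member's by +5.1 kcal/mol; the difference was -13.8 kcal/mol and becomes -13.5 kcal/mol: a change of 0.3 kcal/mol. For 461 pairs from 357 reactions of the class, a reaction energy shifts by 4.8 kcal/mol in the median, a difference by 0.2 kcal/mol (sizes only); eight in ten differences change by 0.4 kcal/mol at most; 393 pairs can be ranked in electronic energy, and in the zero-point-corrected energy the ranking is unchanged in 388, reversed in none and lost, as too close, in 5; that count includes this pair. Given a further pair from this class, estimate the difference in the zero-point-corrected energy by the one in electronic energy; eight times out of ten the two lie within 0.4 kcal/mol; of the 393 ranked pairs the ranking survives in 388; single reaction energies are shifted at least twice as much, 4.8 kcal/mol against 0.2 kcal/mol in the median; what is measured is the change of the kind of energy, not the error of the harmonic treatment. This pair's own difference changes by 0.3 kcal/mol between the two settings, within the rule's 0.4 kcal/mol; the ranking is the same both times: the fluoro member lies lower in electronic energy and in the zero-point-corrected energy.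

How often such an estimate holds was counted on some computed cases of the class; for further cases it may hold less often.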